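`C[Si](C)(C)[C@H:6]1[C:5](=O)[CH:8]=[C:2]1C(F)(F)F`

The ring carbon C6 of `C[Si](C)(C)[C@H:6]1[C:5](=O)[CH:8]=[C:2]1C(F)(F)F` bears a trimethylsilyl group and one hydrogen, its neighbour C2 bears a trifluoromethyl group, and its other neighbour C5 is the carbonyl carbon. The reaction as drawn is `C[Si](C)(C)[C@H:6]1[C:5](=O)[CH:8]=[C:2]1C(F)(F)F>>C[Si](C)(C)/[CH:6]=[C:2](/C(F)(F)F)[CH:8]=[C:5]=O`. The step drawn here, read from left to right, is an electrocyclic ring opening of a cyclobutenone to a vinylketene. The four-membered ring of the reactant consists of C6, C5, C8 and C2, with C8, which bears one hydrogen, joined to C2 by the ring double bond. C6 is a stereocentre as drawn. The bond that breaks is C5-C6, the single bond between the carbonyl carbon and the silyl-bearing carbon. C2-C6 rises to a double bond, C8-C2 drops to a single bond, and C5-C8 rises to a double bond. The product, `C[Si](C)(C)/[CH:6]=[C:2](\[CH:8]=[C:5]=O)C(F)(F)F`, is an open chain in which C5 now bears two double bonds, one to C8 and one to oxygen, and C6 now bears a double bond to C2, drawn with the trimethylsilyl group trans to the trifluoromethyl group. Barriers from the minimum at the reactant end of the path, in electronic energy, in the gas phase, on geometries optimised at B3LYP-D3(BJ)/def2-SVP. The barrier of this step: 22.8 kcal/mol at B3LYP-D3(BJ)/def2-SVP; 24.9 kcal/mol at ωB97M-V/def2-TZVP; the move, +2.1 kcal/mol. For that change the class's median is +4.1 kcal/mol over 96 steps computed alike; eight of ten lie between +2.9 kcal/mol and +5.1 kcal/mol; this step lies under the lower end of that span. What carries over to a next step computed alike is the barrier at B3LYP-D3(BJ)/def2-SVP plus the class's median, with an allowance of 1.2 kcal/mol, as an estimate of the barrier at ωB97M-V/def2-TZVP: of the steps counted, eight of ten or more bear that out. Taken as it is, this step's barrier at B3LYP-D3(BJ)/def2-SVP misses the one at ωB97M-V/def2-TZVP by 2.1 kcal/mol; once the median is added the distance is 2.0 kcal/mol (the sum: 26.9 kcal/mol): outside the allowance. This step is not among the 96 steps counted.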